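The structures `N(C[CH:1]=[CH2:9])(C(=O)Nc1ccc(C)cc1)c1c(CC)sc([c:3]1)C(C)(C)C>>c1c(ccc(c1)NC(=O)N1c2[c:3]([CH2:9][CH:1]C1)c(sc2CC)C(C)(C)C)C` place C3 on a thiophene ring, between the ring carbon bearing the tert-butyl group and the ring carbon bearing nitrogen. That nitrogen carries a urea group and an allyl group, whose inner carbon C1 is doubly bonded to the terminal methylene carbon C9. In the reactant, C3 bears no hydrogen and carries the unpaired electron. The new bond is C9-C3; C9-C1 becomes a single bond, and the product carries its unpaired electron on C1. The step is an attack of an aryl radical on an allyl group that closes a six-membered ring.

The forecaster reasoned that the aryl-type radical would be very reactive and would form a strong carbon-carbon bond. An early transition state and a small intrinsic barrier should be the result. The forecaster argued that the short tether with its planar aryl-nitrogen link would exact a cost, because C9 would have to reach C3 along the axis of the singly occupied orbital. The urea group and the tert-butyl group should add a further cost. The forecaster thought that the early transition state would keep the forming bond long, and that the tether would compress it somewhat.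

How long is the forming bond at the saddle point, and how high does the barrier lie? Both energies and geometries were taken from the neural network potential OrbMol v2. Gas-phase electronic energy is meant, counted from the starting minimum.

The reactant has a C9-C1 distance of 1.32 Å at the start of the path. The saddle point shows a C9-C3 distance of 2.32 Å at the saddle point, beside C9-C1 measuring 1.35 Å at the saddle point. The product has a C9-C3 separation of 1.51 Å at the end of the path, beside C9-C1 measuring 1.49 Å at the end of the path. The blind guess of 2.29 Å for C9-C3 in the transition state proved 0.03 Å too short.

Turning to the energy of the step, the computation gives a barrier of 4.2 kcal/mol. The blind forecast of 7.5 kcal/mol for the barrier ended up 3.3 kcal/mol too high. The balance of the step is a reaction energy of -37.6 kcal/mol, from start to end of the path. The path was traced from one starting conformer. The potential approximates ωB97M-V in def2-TZVPD.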